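`CN(C)C(=O)[CH:1]=[N+:3]=[N-:6].CCO[C:9]#[CH:4]>>CCO[C:9]1=[CH:4][C@@H:1](C(=O)N(C)C)[N:3]=[N:6]1`

`CN(C)C(=O)[CH:1]=[N+:3]=[N-:6].COC[C:9]#[CH:4]>>COC[C:9]1=[CH:4][C@H:1](C(=O)N(C)C)[N:3]=[N:6]1`

Each of the two reactions drawn here, read from left to right, is a 1,3-dipolar cycloaddition of a diazo compound to an alkyne.

Single change between the two structures: the group on C9 of the alkyne. The ethoxy member has an ethoxy group there, attached through its oxygen; the methoxymethyl member has a methoxymethyl group, attached through its methylene carbon, with the oxygen one atom out. The diazo compound is the same molecule in both: a dimethylamide group and one hydrogen on C1, C1 double-bonded to N3 and N3 double-bonded to the terminal N6, with the formal plus charge on N3 and the formal minus charge on N6. The alkyne is terminal in both: C4 holds a hydrogen, C9 holds the varied group, and the two share the triple bond. Two bonds form, C1-C4 and N6-C9, and none breaks as drawn. C1-N3 drops to a single bond, and C4-C9 is a double bond in the product. The varied group therefore sits directly on C9, an atom that gains a bond. Each product is a neutral ring of five atoms, C1, C4, C9, N6 and N3, with N3 and N6 double-bonded, C1 holding its hydrogen and the dimethylamide group, and C9 still carrying the varied group.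

Each structure is optimised at B3LYP-D3(BJ)/def2-SVP, and the harmonic frequencies are computed on it at the same level; no lower barrier is named where the two lie within 1.0 kcal/mol; either member's barrier starts from the separated molecules; all barriers here come from one level, B3LYP-D3(BJ)/def2-SVP, in the gas phase; zero-point-corrected means that the zero-point energy of the harmonic vibrations is added to the electronic energy.

For the ethoxy member the barrier in electronic energy is 16.5 kcal/mol, for the methoxymethyl member it is 14.0 kcal/mol; the methoxymethyl member's is the lower by 2.5 kcal/mol.

The barriers in the zero-point-corrected energy are 17.5 kcal/mol for the ethoxy member and 15.1 kcal/mol for the methoxymethyl member; the methoxymethyl member's is the lower by 2.4 kcal/mol.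

The change from electronic energy to the zero-point-corrected energy moves the ethoxy member's barrier by +1.0 kcal/mol and the methoxymethyl member's by +1.1 kcal/mol; taken as the methoxymethyl member's barrier less the ethoxy member's, the gap is -2.5 kcal/mol in electronic energy and -2.4 kcal/mol in the zero-point-corrected energy, a move of 0.1 kcal/mol.

With 327 pairs of 313 reactions of this class counted, a gap moves by 0.2 kcal/mol in the median where a barrier moves by 1.1 kcal/mol (sizes alone), and by 0.3 kcal/mol or less in eight pairs of ten; among the 226 pairs with a called gap in electronic energy the order is the same in the zero-point-corrected energy for 219, the other way round for none and too close to call for 7; this pair is one of those counted.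

As for a further pair of this class, take the gap in electronic energy as the estimate of the gap in the zero-point-corrected energy, usually to within 0.3 kcal/mol; a single barrier is another matter: its median move, 1.1 kcal/mol, is at least twice the gap's, 0.2 kcal/mol; these numbers are on the change of the kind of energy alone, not on how true the harmonic treatment is.

For this pair the gap's move is 0.1 kcal/mol: within the 0.3 kcal/mol of eight in ten; the order of the two holds, with the methoxymethyl member the lower in electronic energy as in the zero-point-corrected energy.

How often such an estimate holds was counted on some computed cases of the class; for further cases it may hold less often.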